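The groups around the reacting atoms can be read from `c1(N(C[CH:6]=[CH2:9])C(c2cc3ccccc3cc2OC)=O)c(O)cc(Cl)c[c:2]1>>c1(O)cc(Cl)c[c:2]2[C@H:6](CN(C(c3c(OC)cc4c(c3)cccc4)=O)c21)[CH2:9]`. On the left, C2 is the radical carbon of a chlorinated phenol ring. It stands next to the ring carbon that carries the amide nitrogen, and its other neighbour is an unsubstituted ring carbon, beyond which comes the carbon bearing chlorine. The hydroxyl group sits on the other neighbour of the nitrogen-bearing carbon. C6 is the inner alkene carbon of the allyl group, joined through a methylene to that same nitrogen, and C9 is the terminal methylene. The nitrogen also bears a carbonyl group, which links it to a naphthalene ring with a methoxy group.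

The drawing shows a five-membered ring closure by an aryl radical onto an allyl group.

Two changes in bonding can be read from the drawing: C6-C2 forms, and C9-C6 drops to a single bond. In the product the radical centre stands on C9. The drawing gives no distances, however. How far apart are C6 and C2 at the saddle, and how far has C9-C6 stretched there? The optimised structure has C6-C2 of length 2.36 Å at the saddle and C9-C6 at 1.34 Å in the transition structure. For the alkene bond, the two outer structures give C9-C6 at 1.32 Å at the reactant end and C9-C6 at 1.48 Å at the product end. The closed ring has C6-C2 measuring 1.52 Å at the product end of the path.

Lengths leave the energy open. How high is the barrier, and where does the step finish?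

The origin of energies and structures is a neural network potential, OrbMol v2. For what comes next, the scale is gas-phase electronic energy, from the minimum at the start of the path. The closure of the ring has a barrier that comes to 1.1 kcal/mol. Across the whole step the calculation returns a reaction energy of -37.7 kcal/mol from one end of the path to the other. The path began from a single initial conformer. The potential imitates ωB97M-V/def2-TZVPD.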